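Which bonds have to be made and which broken in `O=[C:1]1[CH2:4][C@:3](c2ccccc2)(c2ccccc2Cl)[O:7]1>>O=[C:1]=[O:7].Clc1ccccc1[C:3](c1ccccc1)=[CH2:4]`? C4-C1 breaks and C3-O7 breaks. C4-C3 rises to a double bond, and O7-C1 rises to a double bond. These four bonds are all the change there is, and each of them joins atoms that are already bonded in the reactant.

What is the starting molecule? It is `O=[C:1]1[CH2:4][C@:3](c2ccccc2)(c2ccccc2Cl)[O:7]1`, a ring of four atoms. Going round it, C1 is bonded to C4, C4 to C3, C3 to O7, and O7 back to C1. C1 also carries a doubly bonded oxygen outside the ring, so C1 and O7 belong to one ester group, closed on itself through C4 and C3.

What comes out? There are two molecules. One is carbon dioxide, `O=[C:1]=[O:7]`, made of C1, O7 and the oxygen that was already double-bonded to C1. The other is the alkene `Clc1ccccc1[C:3](c1ccccc1)=[CH2:4]`, with C3 double-bonded to C4. As drawn, from left to right, this step is a loss of carbon dioxide from a beta-lactone ([2+2] cycloreversion to an alkene).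

What does the step bear at its reacting atoms? C3 is the crowded end as drawn only in the sense of its count of carbon neighbours: it holds C4, a phenyl group and an ortho-chlorophenyl group, and its fourth bond goes to O7. It has no hydrogen. The chlorine stands on the aromatic carbon next to the one bonded to C3. With four different groups, C3 is a stereocentre, and the reactant is drawn with one configuration. C4 is a methylene group with two hydrogens and no other substituent. C1 carries nothing beyond its oxygens and C4.

What stays as it was? Both aromatic rings pass through the step untouched and remain on C3, and the chlorine stays in its place. C4 keeps its two hydrogens and becomes the methylene end of the alkene. In the product C3 holds two aromatic groups and its double bond to C4, and the stereocentre of the reactant is gone.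

How far a bond has come means the share that it has made of its change in Wiberg bond order between the path's two ends; energies are electronic, at B3LYP-D3(BJ)/def2-SVP, in the gas phase, counted from the minimum at the reactant end of the path. This step's barrier is 28.5 kcal/mol and its reaction energy -19.5 kcal/mol. At the saddle point C4-C1 measures 1.68 Å (bond order 0.69) and C3-O7 measures 2.31 Å (bond order 0.13).

56%: so far, on the mean, the two breaking bonds have come at the saddle point; over 142 steps of the class, computed alike, the median is 59%, and the middle eight tenths run from 57% to 60%: this step lies at the lower edge of that span. Up to a reaction energy of -14.7 kcal/mol, their median, these steps make up the more downhill half, with saddle points at a median of 59%; the other half at 59%: in this class the two halves do not part clearly; this step is of the more downhill half. Three classes computed alike, in the order of their median reaction energies, each with that median and with the median of how far the bonds have come at its saddle points: a 1,3-dipolar cycloaddition of a nitrile imine to an alkene, 273 steps: -56.0 kcal/mol, 23%; this step's class, 142 steps: -14.7 kcal/mol, 59%; a 1,5-electrocyclisation of a vinyldiazo compound to a 3H-pyrazole, 58 steps: -2.4 kcal/mol, 41%. In 0 of every 100 steps of this step's class the bond that stands in C4-C1's place is further along at the saddle point than the one in C3-O7's, in 98 the other way round; in 2 the two are level or no call can be made; in this step C3-O7 is the further along. On the same geometries the more reliable ωB97M-V/def2-TZVP gives this step a barrier of 36.3 kcal/mol. At ωB97M-V/def2-TZVP the median reaction energy for the 1,5-electrocyclisation of a vinyldiazo compound to a 3H-pyrazole would be about -9 kcal/mol in place of -2.4 kcal/mol.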